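`C1CC1[N+:4](=[CH2:7])[O-:1].C[C:6](CO)=[CH2:8]>>C[C@:6]1(CO)[CH2:7][N:4](C2CC2)[O:1][CH2:8]1`

`C1CC1[N+:4](=[CH2:7])[O-:1].CO[C:6](C)=[CH2:8]>>CO[C@:6]1(C)[CH2:7][N:4](C2CC2)[O:1][CH2:8]1`

Each of the two reactions drawn here, read from left to right, is a 1,3-dipolar cycloaddition of a nitrone to an alkene.

The single change between the two structures lies on C6 of the alkene: the hydroxymethyl member carries a hydroxymethyl group there, and the methoxy member carries a methoxy group. The hydroxymethyl group is attached to C6 through its carbon, the methoxy group through its oxygen. All other atoms are common to both members. C6 also bears a methyl group and is double-bonded to C8, a terminal methylene carbon. The other molecule is the same nitrone in both reactions: N4 carries the positive charge, a cyclopropyl group, a double bond to the methylene carbon C7 and a single bond to O1, which carries the negative charge. Two bonds form in each reaction, C7-C6 and O1-C8. C7-N4 drops to a single bond, and C6-C8 drops to a single bond. The changed group thereby sits directly on an atom that gains a bond. Each product is a five-membered ring running N4, O1, C8, C6, C7, with no formal charges; the cyclopropyl group stays on N4, and C6 carries the methyl group and the changed group.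

Either member's barrier starts from the separated molecules; electronic energy and the gas phase apply to every barrier here; no lower barrier is named where the two lie within 1.0 kcal/mol; the geometries come from B3LYP-D3(BJ)/def2-SVP for both levels. Each member's transition state is the endo one; the exo paths are not compared here. Endo and exo go by the alkene's methyl group here, and not by the group that is varied. The hydroxymethyl member's barrier stands at 10.8 kcal/mol and the methoxy member's at 18.0 kcal/mol at B3LYP-D3(BJ)/def2-SVP; the hydroxymethyl member's is the lower by 7.2 kcal/mol. The barriers at B3LYP-D3(BJ)/def2-TZVP are 16.4 kcal/mol for the hydroxymethyl member and 23.1 kcal/mol for the methoxy member; between the two lies a gap of 6.7 kcal/mol, the hydroxymethyl member being the lower. Going from B3LYP-D3(BJ)/def2-SVP to B3LYP-D3(BJ)/def2-TZVP, the barrier of the hydroxymethyl member moves by +5.6 kcal/mol, that of the methoxy member by +5.1 kcal/mol; the methoxy member's barrier less the hydroxymethyl member's makes a gap of +7.2 kcal/mol before the change and of +6.7 kcal/mol after, a move of 0.5 kcal/mol. Over 436 counted pairs, made of 554 reactions of this class, a barrier's move has a median size of 5.5 kcal/mol, a gap's move one of 0.5 kcal/mol, and eight of ten gaps move by no more than 1.0 kcal/mol; 321 of the pairs have a gap that is called at B3LYP-D3(BJ)/def2-SVP: at B3LYP-D3(BJ)/def2-TZVP the order is kept in 289 of these, turned round in 2 and too close to call in 30; the class's count takes in this pair too. If a further pair of this class is in question, the gap at B3LYP-D3(BJ)/def2-TZVP is estimated as the gap at B3LYP-D3(BJ)/def2-SVP, plus or minus 1.0 kcal/mol in eight cases of ten; the barriers themselves move at least twice as far: 5.5 kcal/mol in the median against 0.5 kcal/mol; none of these numbers says how accurate either level is. With 0.5 kcal/mol, the move of this pair's gap lies within the allowance of 1.0 kcal/mol; and the order stands: the lower barrier is the hydroxymethyl member's at B3LYP-D3(BJ)/def2-SVP and at B3LYP-D3(BJ)/def2-TZVP.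

How often such an estimate holds was counted on some computed cases of the class; for further cases it may hold less often.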